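`C/[N+:5]([O-:4])=[CH:6]/C1CC1.NC(=O)[CH:9]=[CH2:7]`

In this case the nitrone carries a methyl group and an oxygen, O4, on its nitrogen N5, and a cyclopropyl group on the carbon C6, which also bears one hydrogen. N5 holds the formal positive charge and O4 the formal negative charge. The partner is acrylamide: its alkene carbon C9 holds the primary amide group and one hydrogen, and its other alkene carbon, C7, is a methylene end. The reaction as drawn is `C/[N+:5]([O-:4])=[CH:6]/C1CC1.NC(=O)[CH:9]=[CH2:7]>>C[N:5]1[O:4][CH2:7][C@@H:9](C(N)=O)[C@@H:6]1C1CC1`.

The nitrone offers the three-atom chain O4, N5, C6, and the alkene offers the pair C7, C9. Reading across the arrow, C6 joins C9 and O4 joins C7. Thus C6-C9 forms and O4-C7 forms, two new bonds in the same step. C6-N5 drops to a single bond, and C9-C7 drops to a single bond. The product is a saturated ring of five atoms, running N5, O4, C7, C9, C6 and back to N5, and as drawn it bears no formal charge. The amide group stands on C9 and the cyclopropyl group on C6, so these two groups sit on neighbouring ring atoms, joined through the new C6-C9 bond. The methyl group stays on N5, and C7 is now a methylene between O4 and C9. The three-membered ring and the amide group are drawn intact on both sides of the arrow. At the saddle point of this step the reacting atoms form a ring of five atoms, and the shape is endo, with the amide carbonyl group s-cis to the reacting C9-C7 double bond. That leaves one question for this case: how high is the barrier at this one saddle point?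

Each number in a solvent rests on single points at the gas-phase geometries, in electronic energy at B3LYP-D3(BJ)/def2-SVP, and is set against the gas phase; the barrier is counted from the complex of the two partners; up to 0.5 kcal/mol counts as about the same. For this step the calculation finds a barrier of 13.0 kcal/mol in the gas phase. In the conductor-like model acetonitrile raises the barrier by 2.0 kcal/mol and toluene raises it by 1.0 kcal/mol. In SMD acetonitrile raises the barrier by 1.6 kcal/mol and toluene raises it by 0.8 kcal/mol. For each solvent the two continuum models, the conductor-like one and SMD, give barriers within 0.5 kcal/mol of each other. C6 and C9 are both drawn as stereocentres in the product. Charges are IAO charges. The labelled atoms are O4, N5 and C6 of the nitrone and C7 and C9 of the alkene; at these atoms C6-C9 forms, O4-C7 forms, C6-N5 drops to a single bond and C9-C7 drops to a single bond. Signs aside, the labelled atoms bear 0.32 e less charge at the transition state than at the reactant end of the path. Take 100 steps computed alike whose labelled atoms bear over 0.10 e less charge, signs aside, at the transition state: acetonitrile in the conductor-like model lowers the barrier in 31 of them, leaves it about the same in 36 and raises it in 33; this step is among the 33 with the higher barrier; in SMD acetonitrile raises this step's barrier.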